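Look at the reaction as drawn, `FC(F)[C:3]#[N+:2][S-:4].c1csc([CH:6]=[O:9])c1>>FC(F)[C:3]1=[N:2][S:4][O:9][C@H:6]1c1cccs1`, and ask what sits at the reacting atoms: C3 carries a difluoromethyl group, and C6 carries one hydrogen and a thiophene ring, attached through the ring carbon next to sulfur. The step drawn here, read from left to right, is a 1,3-dipolar cycloaddition of a nitrile sulfide to a carbonyl group. This way round is one of two ways in which these two partners could add; calculation alone does not settle which way such partners take in an experiment. What is each molecule? On the left you have a chain of three atoms, C3, N2 and S4, with a triple bond between C3 and N2, a formal positive charge on N2 and a formal negative charge on S4. On the right you have an aldehyde, with C6 double-bonded to O9. Which bonds change? C3-C6 forms, and S4-O9 forms. C3-N2 drops to a double bond, and C6-O9 drops to a single bond. What do you get? A five-membered ring, running C3, N2, S4, O9, C6, with both formal charges gone and C6 drawn as a stereocentre of one configuration. The structures are the gas-phase ones throughout, and a solvent model is laid on them in single-point calculations; every barrier is taken from the separated molecules; the level is B3LYP-D3(BJ)/def2-SVP throughout, and the kind of energy is electronic. This step has a barrier of 13.5 kcal/mol in the gas phase and one of 14.9 kcal/mol in a conductor-like polarizable continuum model of toluene, and the shift is +1.4 kcal/mol. Looking at all 52 counted steps of this class, a median shift of +1.9 kcal/mol is found, and a span of +1.2 kcal/mol to +2.7 kcal/mol for eight of ten; this step, itself not counted, lies within that span; the remark given above for this step is of the kind for which most steps were kept out of such counts. When a further step of the class is taken up, the class's rule gives that step's barrier in the conductor-like model of toluene as the one in the gas phase plus 1.9 kcal/mol, in most cases within 0.8 kcal/mol (so far does the span reach from its median); what the margin covers is the shift's spread among the counted steps, not a model's error. Worked through for this step, 13.5 kcal/mol plus 1.9 kcal/mol equals 15.4 kcal/mol, and the calculation in the conductor-like model of toluene has 14.9 kcal/mol; the two lie 0.5 kcal/mol apart, inside the margin; with nothing added the gap would be 1.4 kcal/mol.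

How often such an estimate holds was counted on some computed cases of the class; for further cases it may hold less often.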